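Problem: for `O=[C:4]=[NH:5].C=[CH:3][C:9](C)(N)[OH:7]>>C=[CH:3][C:4](=O)[NH2:5].C[C:9](N)=[O:7]`, how high is the barrier, and which of the two forming bonds, C4-C3 or N5-H7, is further along at the transition state? The answer is wanted in the following convention. The RGD1 data set gives the saddle point and the energies: electronic energies at B3LYP-D3/TZVP in the gas phase, each side as the set optimised it, each molecule on its own. Ours, on the set's geometries, are the bond orders (Wiberg, IAO basis) and the IAO charges, at B3LYP-D3(BJ)/def2-SVP. The set assigned the saddle point to this reaction with a trained classifier, and it reports no path followed from it at a DFT level.

Solution. Read the structures side by side. In the reactants, `O=[C:4]=[NH:5]` and `C=[CH:3][C:9](C)(N)[OH:7]`, the vinyl carbon C3 is bonded to C9, and C9 bears a methyl group, an amino group and the hydroxyl group made of O7 and H7. In the products C3 is bonded to C4 and the former H7 sits on N5. Two bonds form, C4-C3 and N5-H7. Two bonds break, C9-C3 and O7-H7. C9-O7 rises to a double bond, and C4-N5 drops to a single bond. The reacting atoms form a ring of six atoms at the transition state.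

How high should the barrier be? The forecaster reasoned that the amino group on C9 would weaken the breaking carbon-carbon bond by feeding the developing carbonyl group. It also thought that the central carbon of the first reactant should accept carbon readily and that its nitrogen should take the proton. The forecaster expected a cost all the same, since a carbon-carbon bond must break while six atoms reorganise. For the hydrogen, the forecaster pictured a place between oxygen and nitrogen, closer to the oxygen, because oxygen was thought to grip the proton more tightly.

For the climb the data set has a 43.5 kcal/mol barrier above the separate reactants. The blind forecast of 28.0 kcal/mol for the barrier lies 15.5 kcal/mol under the calculated value. The two amides come out at a -23.8 kcal/mol reaction energy, which leaves a 67.3 kcal/mol reverse barrier above the separate products.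

Now the hydrogen. The saddle point shows an O7-H7 distance of 1.04 Å at the transition state and an N5-H7 distance of 1.58 Å. On the breaking bond: the forecast of 1.18 Å for O7-H7 is 0.14 Å longer than the calculated value and counts as a hit. For the bond to nitrogen, the forecast of 1.30 Å for N5-H7 is 0.28 Å shorter than the calculated value.

Finally the two forming bonds. In shares of change, C4-C3 has made 62% of its change in bond order, and N5-H7 has made 26% of its change in bond order.

The answer: a barrier of 43.5 kcal/mol above the separate reactants at B3LYP-D3/TZVP; C4-C3 further along than N5-H7 at the transition state.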